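Let us start with what the board shows. The first molecule is `CC(=O)/[CH:2]=[N+:1](/C)[O-:8]`: an acetyl group sits on C2, C2 is doubly bonded to N1, and N1 carries a methyl group and O8, with a formal positive charge on N1 and a formal negative charge on O8. The second molecule is `FC(F)(F)C(F)(F)[CH:9]=[CH2:6]`: C9 carries a pentafluoroethyl group, and C9 is doubly bonded to C6, a bare methylene end. Each end of the unit C2, N1, O8 has to find a partner among the two alkene carbons, and a five-membered ring closes from C2, N1, O8, C6 and C9.

We can join them in two ways. In one, C2-C9 and O8-C6 form, and the substituted carbon ends up bonded to carbon, as in `CC(=O)[C@H:2]1[C@H:9](C(F)(F)C(F)(F)F)[CH2:6][O:8][N:1]1C`. In the other, C2-C6 and O8-C9 form, and the substituted carbon ends up bonded to oxygen, as in `CC(=O)[C@@H:2]1[CH2:6][C@H:9](C(F)(F)C(F)(F)F)[O:8][N:1]1C`. Either way C2-N1 drops to a single bond and C9-C6 drops to a single bond. Each pairing comes in an endo and an exo form, with the pentafluoroethyl group as the reference group. That gives us four paths from the same two molecules, and we name them by these two choices.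

What would we expect from the structures alone? The forecaster reasoned that the acetyl group would make C2 the electrophilic end of the dipole, with O8 as the nucleophilic end. It thought that the pentafluoroethyl group would leave C6 as the alkene end with the larger coefficient. The forecaster expected that C2 would pair with C6 and O8 with C9. It argued that C2 with C9 would put the fluorinated group and the acetyl group on adjacent ring carbons, and that this pairing would be electronically mismatched, though that last claim is probably mistaken, since the pairing joins the nucleophilic O8 to C6, the alkene's electrophilic end in the usual picture. Within each pairing, the forecaster reasoned that exo should lie lower, since exo would let the fluorinated group project into open space. The forecaster expected that the barriers would rise in the order exo at oxygen, endo at oxygen, exo at carbon, endo at carbon.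

Unless something else is named, an energy here is an electronic energy at ωB97M-V/def2-TZVP on geometries from B3LYP-D3(BJ)/def2-SVP in the gas phase, and a barrier is counted from the separated molecules. On the ordering of the four barriers, the blind forecast that the barriers would rise in the order the exo substituted carbon at oxygen path, the endo substituted carbon at oxygen path, the exo substituted carbon at carbon path and the endo substituted carbon at carbon path does not hold: in rising order of the barrier in electronic energy above the separated molecules at ωB97M-V/def2-TZVP//B3LYP-D3(BJ)/def2-SVP in the gas phase: the endo substituted carbon at carbon path, 9.5 kcal/mol; the endo substituted carbon at oxygen path, 12.2 kcal/mol, and the exo substituted carbon at oxygen path, 12.2 kcal/mol, about the same; the exo substituted carbon at carbon path, 13.4 kcal/mol.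

Now we walk each path to its saddle point. By bond order is meant the Wiberg bond order in the IAO basis, by charge the IAO charge, at B3LYP-D3(BJ)/def2-SVP. For the two forming bonds, the optimised structure has 2.20 Å for C2-C9 and 1.96 Å for O8-C6 at the transition state of the endo substituted carbon at carbon path, and the transition state of the endo substituted carbon at carbon path is central. Changing the pairing, we read 2.12 Å for C2-C6 and 2.13 Å for O8-C9 at the transition state of the exo substituted carbon at oxygen path, and the transition state of the exo substituted carbon at oxygen path is early. The next path on the board comes to 2.24 Å for C2-C9 and 2.00 Å for O8-C6 at the transition state of the exo substituted carbon at carbon path, and the transition state of the exo substituted carbon at carbon path is central. The remaining path comes to 2.12 Å for C2-C6 and 2.08 Å for O8-C9 at the transition state of the endo substituted carbon at oxygen path, and the transition state of the endo substituted carbon at oxygen path is early.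

Charges on the two former alkene carbons are worth writing up for one path of each pairing. We find C9 with a charge of -0.24 e at the transition state of the endo substituted carbon at carbon path, and beside it C6 with a charge of -0.18 e. Across the fork, the calculation has C6 with a charge of -0.29 e at the transition state of the exo substituted carbon at oxygen path, and beside it C9 with a charge of -0.14 e.

Now we set the paths against each other. Of the two just compared, the endo substituted carbon at carbon path is favoured over the exo substituted carbon at oxygen path, of the paths computed. As for the gap, the barrier in electronic energy above the separated molecules at ωB97M-V/def2-TZVP//B3LYP-D3(BJ)/def2-SVP in the gas phase of the exo substituted carbon at oxygen path lies 2.7 kcal/mol above that of the endo substituted carbon at carbon path. Within the pairing of the substituted carbon at carbon, the barrier in electronic energy above the separated molecules at ωB97M-V/def2-TZVP//B3LYP-D3(BJ)/def2-SVP in the gas phase of the endo substituted carbon at carbon path lies 3.9 kcal/mol below that of the exo substituted carbon at carbon path.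

Next come the four five-membered rings themselves. In rising order of the reaction energy in electronic energy between the separate, relaxed molecules of the two sides at ωB97M-V/def2-TZVP//B3LYP-D3(BJ)/def2-SVP in the gas phase: the endo substituted carbon at carbon path, -34.5 kcal/mol, and the endo substituted carbon at oxygen path, -34.4 kcal/mol, and the exo substituted carbon at oxygen path, -34.3 kcal/mol, about the same; the exo substituted carbon at carbon path, -29.7 kcal/mol.

One more look at the two paths of that first gap, with the energies taken at the level of the geometries. We have a barrier on the endo substituted carbon at carbon path of 4.4 kcal/mol in electronic energy above the separated molecules at B3LYP-D3(BJ)/def2-SVP in the gas phase. Beside it stands a barrier on the exo substituted carbon at oxygen path of 6.3 kcal/mol in electronic energy above the separated molecules at B3LYP-D3(BJ)/def2-SVP in the gas phase.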